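The reaction `c1cc(C2CC2)cc([C:2]2=[CH:9][C:10](=[O:3])[C:6](=[O:8])[O:7]2)c1>>c1cc(C2CC2)cc([C:2]([CH:9]=[C:10]=[O:3])=[O:7])c1.[C-:6]#[O+:8]` requires two bonds to break, O7-C6 and C6-C10, and it joins no pair of atoms that is unjoined on the left. The step drawn here, read from left to right, is a loss of carbon monoxide from a furan-2,3-dione to an alpha-oxoketene. The reactant is a five-membered ring of four carbons and one oxygen, with one carbon-carbon double bond and two adjacent carbonyl groups. The ring runs from O7 to C2, on to C9, C10 and C6, and back to O7. C2 carries an aryl substituent, a benzene ring with a cyclopropyl group meta to the point of attachment. C9 carries one hydrogen, C10 carries the carbonyl oxygen O3, and C6 carries the carbonyl oxygen O8. C6 has three neighbours on the left: O7, O8 and C10. O7 is bonded to two carbons, C2 and C6. Two molecules stand on the right. One is carbon monoxide, made up of C6 and O8. The C6-O8 bond is a double bond on the left and is drawn as a triple bond on the right, with a formal negative charge on C6 and a formal positive charge on O8. The other molecule is the open-chain alpha-oxoketene, which holds all the remaining atoms. In it, O7-C2 rises to a double bond, and C2 is a ketone carbon bonded to O7, C9 and the aryl substituent. C9-C2 drops to a single bond, and C10-C9 rises to a double bond. C10 has two neighbours on the right, with a double bond to each of C9 and O3. The energies are electronic, in the gas phase; both levels are run on one set of geometries, from B3LYP-D3(BJ)/def2-SVP; a reaction energy is the difference between the separate, relaxed molecules of the two sides. For this step the calculation gives a reaction energy of 22.6 kcal/mol at B3LYP-D3(BJ)/def2-SVP and of 14.6 kcal/mol at ωB97M-V/def2-TZVP: the reaction energy shifts by -8.0 kcal/mol. In this class, with 350 steps counted, the shift has its median at -8.0 kcal/mol; -8.7 kcal/mol to -6.3 kcal/mol holds eight of ten; this step, one of those counted, lies inside that span. With a further step of this class in hand, its reaction energy at B3LYP-D3(BJ)/def2-SVP less 8.0 kcal/mol stands for the one at ωB97M-V/def2-TZVP; 1.7 kcal/mol is the margin, as far as that span reaches from the median; such a margin covers the move from one level to the other and says nothing of the error left at the second. Worked on this step, 22.6 kcal/mol less 8.0 kcal/mol makes 14.6 kcal/mol: the value at ωB97M-V/def2-TZVP, to the tenth.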